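The two bonds to break in `CCCc1ccccc1[C:4]1=[CH:7][C:9](=[O:6])[C:10](=[O:8])[O:5]1>>CCCc1ccccc1[C:4]([CH:7]=[C:9]=[O:6])=[O:5].[C-:10]#[O+:8]` are O5-C10 and C10-C9; the bonds to make are multiple ones, between atoms already joined.

As drawn, from left to right, this step is a loss of carbon monoxide from a furan-2,3-dione to an alpha-oxoketene.

Left side, one molecule: a five-membered ring of C4, C7, C9, C10 and O5, with O5 as its one ring oxygen. C4 and C7 share the ring's carbon-carbon double bond. C7 carries a single hydrogen. C4 carries the aryl substituent, a benzene ring with a straight propyl chain on the position next to the carbon attached to C4. C9 sits between C7 and C10 and bears O6 as a ketone carbonyl. C10 is bonded to the ring oxygen O5 and doubly to O8, which makes an ester carbonyl inside the ring.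

Right side, two molecules. One is an open chain: the aryl group on C4, C4 doubly bonded to O5 as a ketone, then C7 with its hydrogen, then C9 at the ketene end, doubly bonded to both C7 and O6. The other is the pair C10 and O8, drawn with a triple bond, a formal minus charge on C10 and a formal plus charge on O8.

O5-C4 rises to a double bond. C9-C7 rises to a double bond. C7-C4 drops to a single bond. C10-O8, double in the ring, is drawn triple on the product side.

The geometries come from B3LYP-D3(BJ)/def2-SVP and stay the same at both levels; a reaction energy is the difference between the separate, relaxed molecules of the two sides; all energies are electronic energies in the gas phase. From B3LYP/def2-SVP to B3LYP-D3(BJ)/def2-SVP this step's reaction energy goes from 20.2 kcal/mol to 22.0 kcal/mol, a shift of +1.8 kcal/mol. In this class, with 350 steps counted, shifts run from +2.6 kcal/mol to +3.2 kcal/mol in eight cases of ten, with a median of +3.0 kcal/mol; this step is among those counted and lies under that span. On a further step of the class, add 3.0 kcal/mol to its reaction energy at B3LYP/def2-SVP to estimate the one at B3LYP-D3(BJ)/def2-SVP, allowing 0.4 kcal/mol, that span's farthest reach from its median; such a margin covers the move from one level to the other and says nothing of the error left at the second. Applied to this step, the rule turns 20.2 kcal/mol into 23.2 kcal/mol (plus 3.0 kcal/mol); the value computed at B3LYP-D3(BJ)/def2-SVP is 22.0 kcal/mol; the two values lie 1.2 kcal/mol apart, outside the margin. For steps of this kind the more reliable ωB97M-V/def2-TZVP puts the reaction energy about 8 kcal/mol lower than B3LYP-D3(BJ)/def2-SVP does, which would make it about +14 kcal/mol for this step.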